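The question is which bonds have to be made and broken in the step `C=C[CH2:6][C:9](=[C:4]=O)[NH2:1]>>C=C[CH2:6][C:4](=O)[C-:9]=[NH2+:1]`, and what the reacting atoms bear on each side of it. A class here gathers steps in which the same bonds change; in this step a carbon-carbon bond forms, a carbon-carbon bond breaks, a carbon-nitrogen single bond becomes a double bond and a carbon-carbon double bond becomes a single bond; its fellow members are steps that start from one molecule, from a public data set, recomputed here. Of a structure only the changing bonds, and which of them have an atom in common, decide on membership; 10 non-hydrogen atoms is the largest member's size.

C6-C4 has to be made and C6-C9 has to be broken, and these two bonds share the atom C6. The reactant is a ketene with two substituents on one carbon: C4 carries the oxygen atom by a double bond and is joined by a second double bond to C9. C9 bears the amino group, whose nitrogen is N1, and an allyl group, attached through its methylene carbon C6. C6 carries two hydrogens and the vinyl group. C9-C4 drops to a single bond, and C9-N1 rises to a double bond. At the saddle point C4, C6 and C9 form a ring of three atoms, and N1 lies outside that ring. The product is a ketone: C4 now bears the oxygen atom, C6 and C9. C9 now has two neighbours, C4 and N1, and carries a formal negative charge. N1 keeps two hydrogens and carries a formal positive charge.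

In this class one molecule passes through the saddle point; level, geometries and harmonic frequencies: B3LYP-D3(BJ)/def2-SVP, gas phase; both barriers count from the minimum at the reactant end of the path. To the electronic barrier is added the change in zero-point energy, the energy that a molecule's vibrations keep even at absolute zero. This step's barrier: 39.9 kcal/mol in electronic energy, 38.1 kcal/mol with zero-point energy; the correction is -1.8 kcal/mol. 110 of this class's steps give a median correction of -2.0 kcal/mol; their middle four fifths span -2.6 kcal/mol to -1.6 kcal/mol; the step told here lies inside that range. With only the electronic barrier of a further step in hand: take off 2.0 kcal/mol, keep 0.6 kcal/mol as margin; at least four of five counted steps lay inside. Checked on this step itself: 37.9 kcal/mol from the rule, 38.1 kcal/mol from the calculation, a distance of 0.2 kcal/mol, inside the margin.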